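In `[N-:1]=[N+:7]=[O:4].COC[CH:9]=[CH2:6]>>COC[C@@H:9]1[O:4][N:7]=[N:1][CH2:6]1`, the alkene carbon C9 bears a hydrogen and a methoxymethyl group, and its partner C6 is a methylene end. The step drawn here, read from left to right, is a 1,3-dipolar cycloaddition of nitrous oxide to an alkene. Nitrous oxide is drawn as a chain of three atoms: N7 stands in the middle with a formal positive charge and a double bond to each neighbour, O4 at one end, and N1, with a formal negative charge, at the other. The alkene partner is an ether, its methoxy oxygen joined through a methylene group to C9. The product is a neutral five-membered ring holding a double bond between the two nitrogens. Two bonds form: O4-C9 joins the oxygen end of nitrous oxide to the substituted alkene carbon, and N1-C6 joins the nitrogen end to the methylene end. O4-N7 drops to a single bond, and C9-C6 drops to a single bond. C9 is a stereocentre in the product, drawn with one configuration. All energies are electronic energies in the gas phase; each reaction energy is taken between the separate, relaxed molecules of the two sides; the geometries come from B3LYP-D3(BJ)/def2-SVP and stay the same at both levels. From B3LYP/def2-SVP to B3LYP-D3(BJ)/def2-SVP this step's reaction energy goes from -6.3 kcal/mol to -10.0 kcal/mol, a shift of -3.7 kcal/mol. Among the 152 steps counted for this class, the median shift is -5.1 kcal/mol and eight of ten fall between -6.3 kcal/mol and -3.9 kcal/mol; this step, one of those counted, lies over that span. Given a further step of the class, the estimate of the reaction energy at B3LYP-D3(BJ)/def2-SVP is the value at B3LYP/def2-SVP less 5.1 kcal/mol, with a margin of 1.2 kcal/mol, as far as that span reaches from the median; the margin tells how well the one level can stand in for the other in this class, not how accurate either is. On this step: -6.3 kcal/mol less 5.1 kcal/mol gives -11.4 kcal/mol; the calculation at B3LYP-D3(BJ)/def2-SVP has -10.0 kcal/mol; the difference, 1.4 kcal/mol, is outside the margin.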